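How far along its path does the saddle point of the step below lie, and how does that position stand among the steps of its class and beside its reaction energy?

At the reactant end of the path, before any bond has started to change, the molecule is `[N-]=[N+]=Nc1ccc(C2CCC2)cn1`: a pyridine ring with an azide group on the carbon next to the ring nitrogen and a cyclobutyl group further round the ring. The step as drawn, with labels on the reacting atoms, is `c1c[c:2]([N:8]=[N+:1]=[N-:7])[n:5]cc1C1CCC1>>c1c[c:2]2[n:8][n:1][n:7][n:5]2cc1C1CCC1`. As drawn, from left to right, this step is an azide-tetrazole ring closure.

Read the labels along the chain. C2 is a ring carbon of the pyridine and carries the azide group through N8. N8 is bonded to N1, the central nitrogen of the azide, and N1 is bonded to N7, its terminal nitrogen. As drawn, N1 carries a formal positive charge and N7 a formal negative charge. N5 is the ring nitrogen, bonded directly to C2, and it carries no substituent. The other ring neighbour of C2 is a carbon bearing hydrogen, and the other ring neighbour of N5 is also a carbon bearing hydrogen. The cyclobutyl group, a saturated four-membered carbon ring, stands on the ring atom bonded to that neighbour of N5, across the six-membered ring from C2. It therefore sits on none of the reacting atoms and on neither of their ring neighbours.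

In the step one bond forms: N5-N7 closes the new ring. No bond breaks: the chain from C2 through N8 and N1 to N7 stays connected, and C2 stays bonded to N5. C2-N8 gains double-bond character. The new ring has five members, C2, N8, N1, N7 and N5, which makes four nitrogens and one carbon, and it shares with the six-membered ring the edge between C2 and N5. The product carries no formal charges as drawn. Reactant and product are isomers: one molecule enters, one molecule leaves, and the cyclobutyl group stays where it stood.

Counted from the minimum at the reactant end of the path, the energies are electronic, at B3LYP-D3(BJ)/def2-SVP in the gas phase; how far a bond has come is measured by the share made of its change in Wiberg bond order from end to end of the path. 20.3 kcal/mol up to the saddle point, +0.8 kcal/mol from end to end of the path. At the saddle point N5-N7 measures 1.98 Å (bond order 0.45). The 382 steps of its class, computed alike, have a median of 36% for how far the forming bond has come at the saddle point, and eight of ten lie between 23% and 39%; here it is 36%: this step lies inside that span. Up to a reaction energy of +0.9 kcal/mol, their median, these steps make up the half with the lower reaction energies, with saddle points at a median of 25%; the other half at 38%: in this class the bonds have come less far at the saddle points of the steps with the lower reaction energies; this step is of the half with the lower reaction energies. Taken class by class, 87 classes computed alike: the classes' saddle points lie at a median of 27% in the third with the most downhill median reaction energies (-107.9 kcal/mol to -31.5 kcal/mol), 39% in the middle third, 51% in the third at the uphill end (-9.5 kcal/mol to +39.7 kcal/mol); this step's class, at +0.9 kcal/mol, belongs to the last third; for related steps textbooks know this direction, the more downhill the earlier the saddle point, as the Hammond postulate. On a next step of this step's class allow for 13 points to either side of the class's median: eight of ten or more of its steps lie within that; less far the lower that next step's reaction energy. B3LYP-D3(BJ)/def2-SVP puts this step's reaction energy too high: on the same geometries ωB97M-V/def2-TZVP gives -5.2 kcal/mol. In electronic energy the step is therefore downhill, not uphill. At ωB97M-V/def2-TZVP the median reaction energy for this step's class would be about -5 kcal/mol in place of +0.9 kcal/mol, so over half of the steps counted for it are downhill, not uphill.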